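How high is the barrier when a hydride on rhodium moves onto an alkene held by the same metal? `[RhH2+:6]<-1<-2(<-[OH:1]C)(<-[CH:5](=[CH2:8]1)[C@@H](C1=CC(=O)C(=CC1=[O:3])OC)c1ccc(cc1)OC)<-[P:2](C)(C)CC[P:7]2(C)C>>[RhH+:6]<-1(<-[OH:1]C)([C@@H:5]([C@@H](C2=CC(C(=CC2=[O:3])OC)=O)c2ccc(cc2)OC)[CH3:8])<-[P:2](C)(C)CC[P:7]1(C)C` The step is an insertion of an alkene into one rhodium-hydrogen bond of a cationic dihydride. Rh6 carries H6, a further hydride and the side-on alkene C5-C8, and C5 bears a carbon with a methoxy-substituted quinone ring and a para-methoxyphenyl ring. Behind both geometries and energies stands the neural network potential OrbMol v2. In the starting complex Rh6 bears bis(dimethylphosphino)ethane and methanol. The complex bears a single positive charge overall, and no counterion was included. The alkene starts lined up with the bond from Rh6 to H6, so no turn is in the barrier. The labels also mark O1, which carries H1 in the hydroxyl group of the methanol, and O3, a carbonyl oxygen of the quinone ring.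

A blind forecast was made from the drawing, the kind of step and a note on the starting form, with no number in hand. The forecaster took the metal for a cationic trivalent centre under a strongly donating diphosphine of small bite, with H6 already aligned on the alkene, and judged transfer to the terminal carbon C8 easy, with the weakly bound methanol able to flex. H6 was to go to the unhindered C8, leaving the metal on C5 beside the bulky carbon with its quinone and methoxyaryl groups; that crowding was thought to cost a little at the saddle and in the product, as a secondary alkyl is a weaker metal partner than a primary one, yet the barrier was still judged small. The forecaster then weighed the trade of a metal-hydride bond and a side-on hold for a strong carbon-hydrogen bond and a metal-alkyl bond, and called the step clearly downhill, though the open site in the product was only partly repaid by an agostic contact. From the small barrier and the downhill step the forecaster inferred an early to middle saddle point, with the bond from Rh6 to H6 stretched only modestly and H6 still firmly on the metal.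

OrbMol v2 approximates ωB97M-V/def2-TZVPD; a small network trained at this level on like steps corrected its electronic energies. One arrangement of the ligands was computed. The scale is gas-phase electronic energy, from the starting minimum. The calculation gives a 3.9 kcal/mol barrier. One initial conformer underlies the barrier. The guess for the barrier, 6.0 kcal/mol, proved 2.1 kcal/mol too high. The end lies 1.7 kcal/mol below the start, and the profile also holds an activation barrier of 5.6 kcal/mol for the way back. For the end minus the start the forecast came to -14.0 kcal/mol, 12.3 kcal/mol too low.

The geometries trace the transfer atom by atom. C8-H6 forms while Rh6-H6 and Rh6-C8 turn into an agostic contact. At the top of the barrier Rh6-H6 stands at 1.62 Å; it is 1.58 Å in the starting form and 1.86 Å in the final form. For Rh6-H6 in the transition state the forecast was 1.70 Å, 0.08 Å too long. In the starting form Rh6-C8 is 2.26 Å, at the top of the barrier 2.24 Å, in the final form 2.33 Å. The angle Rh6-H6-C8 is 71° in the starting form, about 90° at the top of the barrier and 97° in the final form. In the final form C8-H6 reads 1.18 Å. The drawing omits it, but at the end H6 and C8 are still held by Rh6, an agostic contact. The alkene carbons and the remaining metal contacts are tracked as well. In the starting form C5-C8 is 1.38 Å, at the top of the barrier 1.42 Å, in the final form 1.50 Å. Rh6-C5 moves from 2.16 Å at the top of the barrier to 2.07 Å in the final form. Rh6-P2 is 2.36 Å in the starting form, 2.32 Å at the top of the barrier and 2.22 Å in the final form, and Rh6-P7 goes from 2.26 Å through 2.31 Å at the top of the barrier to 2.36 Å. The pair from the methanol and the quinone remains to be read: H1···O3 stays at 1.7 Å throughout. Two cautions attach to these figures. No length is given for C8-H6 in the transition state, where the method is less certain. The electronic energies contain no zero-point energy, and a hydrogen moves in this step.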